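`COC(=O)c1ccc[c:2]([N:5]=[N+:3]=[N-:9])[n:8]1`

Start with a pyridine ring that carries two groups, one on each of the carbons flanking its nitrogen N8. On one side, C2 bears the azide chain, a row of three nitrogens: N5 bonded to C2, N3 in the middle with a formal positive charge, and N9 at the end with a formal negative charge. On the other side of N8 sits a ring carbon bearing the methyl ester group. The three remaining ring carbons carry hydrogens alone. The reaction as drawn is `COC(=O)c1ccc[c:2]([N:5]=[N+:3]=[N-:9])[n:8]1>>COC(=O)c1ccc[c:2]2[n:5][n:3][n:9][n:8]12`.

The step drawn here, read from left to right, is an azide-tetrazole ring closure.

Reading the two sides against each other, N8-N9 forms, so the end of the chain closes onto the ring nitrogen next to the carbon that holds the chain. No bond is drawn as broken. The new ring has five atoms, four nitrogens and a carbon, and it shares an edge with the six-membered ring. The product is drawn with no formal charges. C2-N5 is drawn single on the left and as a ring bond on the right; N3-N5 and N3-N9 are drawn double on the left and as ring bonds on the right. The ester group looks the same on both sides.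

The drawing leaves several questions open. Where on the path does the transition state lie, how high does it stand, and in how many stages do the bonds change? What length and bond order does N8-N9 have on either side of the top? Bond orders are Wiberg bond orders in the IAO basis. The level is B3LYP-D3(BJ)/def2-SVP in the gas phase and the energies are given in electronic energy, unless something else is named; a barrier is counted from the minimum at the reactant end of the path.

On the way up, look at the gap between the terminal nitrogen N9 and the ring nitrogen N8. At 24% of the stretch of the path in which the bonds change the electronic energy at B3LYP-D3(BJ)/def2-SVP in the gas phase is 18.8 kcal/mol above the minimum at the reactant end of the path, with N8-N9 at 2.21 Å (bond order 0.22).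

Next comes the top of the path. The transition state lies at 49% of the stretch of the path in which the bonds change, and judged by how far the bond changes have come, the transition state is early. The climb comes out as a barrier in electronic energy above the minimum at the reactant end of the path at B3LYP-D3(BJ)/def2-SVP in the gas phase that comes to 20.9 kcal/mol. Beside it stands a barrier in electronic energy above the minimum at the reactant end of the path at ωB97M-V/def2-TZVP//B3LYP-D3(BJ)/def2-SVP in the gas phase that comes to 20.3 kcal/mol.

Where does N8-N9 reach the middle of its change? N8-N9 is half changed at 60% of the stretch of the path in which the bonds change.

And how many stages does the path hold? Along the path the bonds change in one stage.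

Past the top, the same two nitrogens remain the atoms to look at. At 97% of the stretch of the path in which the bonds change the electronic energy at B3LYP-D3(BJ)/def2-SVP in the gas phase is 8.4 kcal/mol above the minimum at the reactant end of the path, with N8-N9 at 1.45 Å (bond order 1.10). At 97% of that stretch the path is not yet at its end: the energy there lies 3.8 kcal/mol above the minimum at the product end of the path. The step has a reaction energy of 4.6 kcal/mol in electronic energy between the minima at the two ends of the path at B3LYP-D3(BJ)/def2-SVP in the gas phase.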